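`C/[CH:7]=[CH:2]/[CH:3]=[CH:5]/Cl.CCOC(=O)C[CH:4]=[O:6]`

The question is how high the barrier of this step is, and how that height differs with the kind of energy quoted.

In the diene, the end carbon C5 carries a chlorine atom and the other end carbon, C7, carries a methyl group. In the aldehyde, C4 is double-bonded to O6 and bears a methylene group that leads to an ethyl ester. The reaction as drawn is `C/[CH:7]=[CH:2]/[CH:3]=[CH:5]/Cl.CCOC(=O)C[CH:4]=[O:6]>>CCOC(=O)C[C@@H:4]1[C@@H:5](Cl)[CH:3]=[CH:2][C@@H:7](C)[O:6]1`. As drawn, from left to right, this step is a hetero-Diels-Alder reaction of a diene with a heterodienophile. C5-C4 forms, C7-O6 forms, and the product holds a six-membered ring. C5-C3 drops to a single bond, C2-C7 drops to a single bond, C4-O6 drops to a single bond, and C3-C2 rises to a double bond.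

From the structures one would expect the chlorine to make C5 a less nucleophilic end. The methyl group was expected to mildly enrich the end at C7, but that is probably mistaken, since a methyl there usually enriches the far end, C5. The forecaster reasoned that the ester-bearing methylene would make C4 somewhat more electrophilic than a plain alkyl aldehyde carbon. The forecaster concluded that the barrier should be that of an ordinary uncatalysed reaction of a weakly activated aldehyde. For the overall energy, the forecaster reasoned that the step should release energy, since two sigma bonds would replace two pi bonds. The forecaster expected a limited gain from giving up the strong carbon-oxygen double bond. It reasoned that the lost diene conjugation and the lost stabilisation of the chlorine-bearing double bond would reduce the release further.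

How high, then, is the saddle point? Unless something else is named, barriers are counted from the separated molecules and given in electronic energy, in the gas phase, at ωB97M-V/def2-TZVP//B3LYP-D3(BJ)/def2-SVP. The calculation arrives at a barrier that comes to 19.0 kcal/mol in electronic energy above the separated molecules at ωB97M-V/def2-TZVP//B3LYP-D3(BJ)/def2-SVP in the gas phase. The blind forecast of 27.0 kcal/mol for the barrier in electronic energy above the separated molecules at ωB97M-V/def2-TZVP//B3LYP-D3(BJ)/def2-SVP in the gas phase lies 8.0 kcal/mol over the calculated value.

Zero-point energy enters next and gives a barrier that comes to 21.4 kcal/mol in electronic energy with zero-point energy above the separated molecules at ωB97M-V/def2-TZVP//B3LYP-D3(BJ)/def2-SVP in the gas phase. The thermal terms of enthalpy then give a barrier that comes to 20.3 kcal/mol in enthalpy above the separated molecules at ωB97M-V/def2-TZVP//B3LYP-D3(BJ)/def2-SVP in the gas phase.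

The free energy of activation is the free-energy difference between the transition state and the separated molecules at a given temperature and standard state, the quantity that enters the rate constant.

The harmonic treatment gives a barrier that comes to 35.9 kcal/mol in free energy (harmonic, 1 atm) above the separated molecules at ωB97M-V/def2-TZVP//B3LYP-D3(BJ)/def2-SVP in the gas phase. Grimme's handling of the low modes gives a barrier that comes to 36.3 kcal/mol in free energy (low modes after Grimme, 1 atm) above the separated molecules at ωB97M-V/def2-TZVP//B3LYP-D3(BJ)/def2-SVP in the gas phase. On the molar standard state, that same handling yields a barrier that comes to 34.4 kcal/mol in free energy (low modes after Grimme, 1 M) above the separated molecules at ωB97M-V/def2-TZVP//B3LYP-D3(BJ)/def2-SVP in the gas phase. The harmonic treatment on that standard state yields a barrier that comes to 34.0 kcal/mol in free energy (harmonic, 1 M) above the separated molecules at ωB97M-V/def2-TZVP//B3LYP-D3(BJ)/def2-SVP in the gas phase.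

Where the step leads comes last. The path has a -26.4 kcal/mol reaction energy in electronic energy between the minima at the two ends of the path at ωB97M-V/def2-TZVP//B3LYP-D3(BJ)/def2-SVP in the gas phase. It also has a -22.2 kcal/mol reaction energy in electronic energy between the minima at the two ends of the path at B3LYP-D3(BJ)/def2-SVP in the gas phase. The step shows a -30.5 kcal/mol reaction energy in electronic energy between the separate, relaxed molecules of the two sides at ωB97M-V/def2-TZVP//B3LYP-D3(BJ)/def2-SVP in the gas phase. The blind forecast of -17.0 kcal/mol for the reaction energy in electronic energy between the separate, relaxed molecules of the two sides at ωB97M-V/def2-TZVP//B3LYP-D3(BJ)/def2-SVP in the gas phase lies 13.5 kcal/mol over the calculated value.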